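Start with the groups on the left of `COC[C:4]1=[C:8](C(C)(C)C)[O:6][C:5](=[O:10])[C:3]1=[O:9]>>COC[C:4]([C:8](C(C)(C)C)=[O:6])=[C:3]=[O:9].[C-:5]#[O+:10]`: C4 carries a methoxymethyl group, joined through its methylene carbon, and C8 carries a tert-butyl group, joined through its quaternary carbon. The step drawn here, read from left to right, is a loss of carbon monoxide from a furan-2,3-dione to an alpha-oxoketene.

The reactant is a five-membered ring holding one oxygen atom. Going round it from that oxygen: O6, C5, C3, C4, C8, and back to O6. C5 lies between O6 and C3 and bears O10 outside the ring through a double bond. C3 bears O9 outside the ring, also through a double bond, and is bonded to C5 and C4. C4 and C8 share the ring's carbon-carbon double bond, and C8 has a single bond to O6. No ring atom carries a hydrogen. C3 and C5 are adjacent ring atoms, which puts the two carbonyl groups directly next to each other.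

Comparing the two sides of the arrow, two bonds break, O6-C5 and C5-C3, and both of them are bonds to C5. That carbon ends up bonded to O10 alone: C5-O10 rises to the triple bond of `[C-:5]#[O+:10]`, drawn with a formal negative charge on C5 and a formal positive charge on O10. The other product, `COC[C:4](=[C:3]=[O:9])[C:8](=[O:6])C(C)(C)C`, has no ring. O6-C8 rises to a double bond, and C8 is now a ketone carbon bearing the tert-butyl group. C4-C8 drops to a single bond. C3-C4 rises to a double bond, and C4 still holds the methoxymethyl group. C3 now has two neighbours, C4 and O9, each joined to it by a double bond.

Both barriers count from the reactant at its lowest located minimum, at B3LYP-D3(BJ)/def2-SVP in the gas phase, with geometries and harmonic frequencies of that level; in this class one molecule passes through the saddle point. The energy that vibrations keep at absolute zero, the zero-point energy, differs between starting point and saddle point: that difference is added. In electronic energy 34.4 kcal/mol, with zero-point energy 31.4 kcal/mol: this reaction's correction comes to -3.0 kcal/mol. In the 313 reactions counted for this class the median correction is -2.8 kcal/mol, four in five from -3.0 kcal/mol to -2.5 kcal/mol. A margin of 0.3 kcal/mol around the electronic barrier less 2.8 kcal/mol took in at least four in five of these reactions: keep it for a further reaction. 34.4 kcal/mol less 2.8 kcal/mol leaves 31.6 kcal/mol; computed: 31.4 kcal/mol; the gap, 0.2 kcal/mol, lies inside the margin.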